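`O=c1o[cH:7][cH:3][cH:5][c:4]1F.[CH:6]#[CH:8]>>O=C1O[C@H:7]2[CH:3]=[CH:5][C@:4]1(F)[CH:6]=[CH:8]2`

`O=c1o[cH:7][cH:3][cH:5][c:4]1F.C1CC1[C:8]#[CH:6]>>O=C1O[C@@H:7]2[CH:3]=[CH:5][C@@:4]1(F)[CH:6]=[C:8]2C1CC1`

The two reactions shown share their class: either one, taken from left to right as drawn, is a Diels-Alder reaction of a 2-pyrone with an alkyne.

Same in both: on the left stand the pyrone with its fluorine on C4 and an alkyne with C6 and C8 as its triple-bonded carbons. On the right stands one bicyclic molecule, in which the two alkyne carbons bridge the old pyrone ring. Two bonds form in both members, C4-C6 and C7-C8, and no bond breaks outright. Inside the old ring, C3-C7 drops to a single bond, C4-C5 drops to a single bond, and C5-C3 rises to a double bond. C6-C8 is triple on the left and double on the right. On the right, C4 carries the fluorine, the carbonyl carbon, C5 and C6, and C7 carries its hydrogen, the ring oxygen, C3 and C8.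

Now the one change. In the hydrogen member, C8 bears a hydrogen on both sides. In the cyclopropyl member, C8 bears a cyclopropyl ring on both sides. So the changed group sits directly on an atom whose bonds change: on the left on an alkyne carbon, on the right on an alkene carbon joined to C7 by the new bond.

Neither the level nor the medium changes: each number is a reaction energy at B3LYP-D3(BJ)/def2-SVP in the gas phase; the four numbers rest on the structures optimised at B3LYP-D3(BJ)/def2-SVP, on which the harmonic frequencies are computed at the same level; for both members the reaction energy is taken between the separate, relaxed molecules of the two sides, right-hand side less left-hand side; a difference of 1.0 kcal/mol or less is too close to call; above that, the lower reaction energy is the more negative or less positive one; in the free energies the temperature is 298.15 K and each molecule is an ideal gas at 1 atm; where two molecules become one, the free motion of two is traded for vibration in one, and the entropy so lost puts the reaction energy in free energy above the electronic one.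

The reaction energies in electronic energy are -38.7 kcal/mol (the hydrogen member) and -37.9 kcal/mol (the cyclopropyl member), 0.8 kcal/mol from each other: no lower member is named.

For the reaction energy in free energy the calculation returns -22.9 kcal/mol for the hydrogen member and -20.1 kcal/mol for the cyclopropyl member, so that the hydrogen member lies 2.8 kcal/mol lower.

The difference, the cyclopropyl member's reaction energy less the hydrogen member's, is itself a reaction energy: that of a formal exchange, the cyclopropyl member's reaction run forwards and the hydrogen member's run backwards.

The shifts from electronic energy to free energy are +15.8 kcal/mol (the hydrogen member) and +17.8 kcal/mol (the cyclopropyl member); that takes the difference from +0.8 kcal/mol to +2.8 kcal/mol: a change of 2.0 kcal/mol.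

The count for this class covers 533 pairs built from 315 reactions: the median sizes are 17.9 kcal/mol for the shift of a reaction energy and 0.6 kcal/mol for the change of a difference; in eight pairs out of ten the change stays at 1.9 kcal/mol or less; ranking is possible in electronic energy for 414 pairs: in free energy the ranking comes out the same in 359, opposite in 2, too close to call in 53; this pair was itself counted.

For one more pair from the class, take the difference as it stands in electronic energy and use that value in free energy: eight pairs out of ten stay within 1.9 kcal/mol; of the 414 ranked pairs the ranking survives in 359; single reaction energies are shifted at least twice as much, 17.9 kcal/mol against 0.6 kcal/mol in the median; agreement between the two settings is counted; the accuracy of the harmonic treatment is a separate matter.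

Carried over unchanged, this pair's difference would be off by 2.0 kcal/mol, outside the 1.9 kcal/mol allowed; the call is too close in electronic energy; in free energy the lower reaction energy belongs to the hydrogen member.

How often such an estimate holds was counted on some computed cases of the class; for further cases it may hold less often.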